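In `Clc1ccccc1[C@@H:1]([CH:8]=[CH2:3])[O:7][C:6]#[N:9]>>Clc1ccccc1/[CH:1]=[CH:8]\[CH2:3][N:9]=[C:6]=[O:7]`, the bond N9-C3 has to be made and the bond O7-C1 has to be broken. The step drawn here, read from left to right, is a [3,3]-sigmatropic rearrangement of an allylic cyanate or thiocyanate to an isocyanate or isothiocyanate. The reactant is a cyanate: O7 is bonded to C1 and C6, and C6 carries N9 through a triple bond. C1 is a stereocentre as drawn; besides O7 it bears one hydrogen, a phenyl ring with chlorine in the ortho position, and C8. C8 bears one hydrogen and is doubly bonded to C3, a terminal methylene carbon. The product is an isocyanate, with N9 bonded to C3 and C6, and C6 bonded to O7. In the same step C6-O7 rises to a double bond, N9-C6 goes from a triple to a double bond, C1-C8 rises to a double bond and C8-C3 drops to a single bond. C1 is now an alkene carbon with one hydrogen and the chlorinated ring, and that ring and C3 stand cis across C1-C8. At the saddle point the reacting atoms form a ring of six atoms. Every structure stays as optimised in the gas phase; a solvent model changes the energy alone; all barriers rest on electronic energies from B3LYP-D3(BJ)/def2-SVP; barriers are heights above the reactant at its lowest located minimum. This step's barrier is 10.9 kcal/mol in a conductor-like polarizable continuum model of acetonitrile and 10.2 kcal/mol in the SMD (solvation model based on density) continuum model of acetonitrile; the shift with the change of model is -0.7 kcal/mol. In the class as counted, 384 steps, the median of the shifts is -0.7 kcal/mol, and -1.3 kcal/mol to -0.3 kcal/mol is the span of eight in ten; this step is one of the counted; it lies within that span. Where a further step of this class comes in, the estimate of the barrier in the SMD model of acetonitrile is the value in the conductor-like model of acetonitrile less 0.7 kcal/mol; the margin on that is 0.6 kcal/mol (so far does the span reach from its median); that margin is on the change of model alone; the margin of this class is larger than half of its median shift (0.6 kcal/mol against 0.7 kcal/mol): in eight of ten counted steps the barrier shifts the same way, by -1.3 kcal/mol at one end and -0.3 kcal/mol at the other. For the step at hand, 10.9 kcal/mol less 0.7 kcal/mol gives 10.2 kcal/mol, the very value computed in the SMD model of acetonitrile, to the tenth; with nothing taken off the gap would be 0.7 kcal/mol.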